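Two bonds have to be made in `CC(=O)/[CH:5]=[N+:1](\C)[CH2-:7].CO[CH:8]=[CH2:9]>>CO[C@H:8]1[CH2:7][N:1](C)[C@H:5](C(C)=O)[CH2:9]1`: C5-C9 and C7-C8. None has to be broken outright, and C9-C8 and N1-C5 each drop to a single bond. The methoxy group stays on C8, the carbonyl group stays on C5, and N1 keeps its methyl group. The reactant on the left carries a formal positive charge on N1 and a formal negative charge on C7; the drawn product carries neither. Read along the drawn product, the ring runs N1, C5, C9, C8, C7 and back to N1, five atoms in all.

As drawn, from left to right, this step is a 1,3-dipolar cycloaddition of an azomethine ylide to an alkene.

Where does the geometry of the saddle point come from? The saddle point and the minima on both sides were optimised at B3LYP-D3(BJ)/def2-SVP in gas phase. The transition state has the exo shape, s-cis at the carbonyl group on C5. Every other level in this text is a single point on those same structures. Three questions are open: how high the barrier stands at each level, what energy lies between the two sides of the step at each level, and how far each barrier stands from the one at the level of the geometry.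

How high is the barrier at the level of the geometry? Unless something else is named, an energy here is an electronic energy at B3LYP-D3(BJ)/def2-SVP in the gas phase and a barrier is counted from the separated molecules. On that footing the calculation finds a 5.5 kcal/mol barrier above the separated molecules, in electronic energy at B3LYP-D3(BJ)/def2-SVP in the gas phase.

What do the same structures carry when the basis set alone is changed? They carry an 8.7 kcal/mol barrier above the separated molecules, in electronic energy at B3LYP-D3(BJ)/def2-TZVP//B3LYP-D3(BJ)/def2-SVP in the gas phase.

And with another functional on that basis set? Here the saddle point stands at a 9.2 kcal/mol barrier above the separated molecules, in electronic energy at M06-2X/def2-TZVP//B3LYP-D3(BJ)/def2-SVP in the gas phase.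

And with a different functional and a different basis set from both of those? The same structures then show an 8.8 kcal/mol barrier above the separated molecules, in electronic energy at ωB97X-D/6-311+G(d,p)//B3LYP-D3(BJ)/def2-SVP in the gas phase.

What lies between the reactants and the product, the two ends of the step? Starting again from the level of the geometry, the step comes out with a reaction energy of -48.0 kcal/mol between the separate, relaxed molecules of the two sides, in electronic energy at B3LYP-D3(BJ)/def2-SVP in the gas phase. With the basis set changed, the calculated figure is a reaction energy of -41.0 kcal/mol between the separate, relaxed molecules of the two sides, in electronic energy at B3LYP-D3(BJ)/def2-TZVP//B3LYP-D3(BJ)/def2-SVP in the gas phase. The next level in the series assigns the step a reaction energy of -50.2 kcal/mol between the separate, relaxed molecules of the two sides, in electronic energy at M06-2X/def2-TZVP//B3LYP-D3(BJ)/def2-SVP in the gas phase. The fourth level assigns it a reaction energy of -55.1 kcal/mol between the separate, relaxed molecules of the two sides, in electronic energy at ωB97X-D/6-311+G(d,p)//B3LYP-D3(BJ)/def2-SVP in the gas phase.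

How far does each of the three other barriers stand from the barrier at the level of the geometry? The levels come in the same order as before. With B3LYP-D3(BJ)/def2-SVP as the reference, B3LYP-D3(BJ)/def2-TZVP//B3LYP-D3(BJ)/def2-SVP gives a barrier, counted from the separated molecules, that is 3.2 kcal/mol higher, in electronic energy in the gas phase. Next, with B3LYP-D3(BJ)/def2-SVP as the reference, M06-2X/def2-TZVP//B3LYP-D3(BJ)/def2-SVP gives a barrier, counted from the separated molecules, that is 3.7 kcal/mol higher, in electronic energy in the gas phase. Finally, with B3LYP-D3(BJ)/def2-SVP as the reference, ωB97X-D/6-311+G(d,p)//B3LYP-D3(BJ)/def2-SVP gives a barrier, counted from the separated molecules, that is 3.3 kcal/mol higher, in electronic energy in the gas phase.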